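Study notes, one radical step. The forecaster could see the structures, the bonds that change, the level, the medium and what was asked. It could not see a single number from the calculation. The reaction as drawn:

`Cc1ccc(CN2C(=O)CCc3cc[c:9](OCCCN4CCC(C)CC4)[cH:8][c:3]32)cc1.[CH3:6]>>Cc1ccc(CN2C(=O)CCC3=[C:3]2[C@@H:8]([CH3:6])[C:9](OCCCN2CCC(C)CC2)C=C3)cc1`

The drawing shows an addition of a small carbon radical to a carbon of a six-membered aromatic ring.

Reading the drawing first. The substrate has a benzene ring fused to a second six-membered ring, and that second ring holds the nitrogen and a carbonyl group. The nitrogen also carries a methylbenzyl group. In the labelled ring, C3 bears the nitrogen and C9 bears the ether oxygen, and C8 lies between them with its hydrogen. The ether chain runs through three methylene groups to a methyl-substituted six-membered ring with its own nitrogen. C8-C6 forms. C9-C8 and C8-C3 each drop to a single bond as drawn. In the product C8 carries both the hydrogen and the methyl group, and C9 is drawn as the radical carbon.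

The forecaster reasoned that the methyl radical would meet a benzene-like electronic barrier. It reasoned that the oxygen on C9 should stabilise the radical centre of the adduct. It thought the nitrogen on C3 could help too, but that the carbonyl group would partly tie up its lone pair. These effects should ease the electronic barrier relative to benzene. The forecaster judged that the groups around C8 would hinder the approach slightly. It concluded that the two effects would roughly cancel. The forecaster argued that bringing two separate species together would add a free-energy cost on top of the electronic barrier. The forecaster expected an early transition state, and it reasoned that C8-C6 should be long there, beyond a normal single bond.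

Now the numbers.

A neural network potential named OrbMol v2 supplied both energies and geometries.

Counting starts at the separated molecules, in gas-phase free energy (298 K and 1 atm, low modes after Grimme).

The height of the step comes next. The calculation shows a 16.1 kcal/mol barrier. The blind guess of 17.0 kcal/mol for the barrier was 0.9 kcal/mol too high. The path was followed from a single starting conformer.

The step as a whole has a reaction energy of -7.4 kcal/mol, between the separated, relaxed molecules of the two sides.

On to the ring bonds at C8. The structures open with a C9-C8 distance of 1.39 Å in the path's first minimum, beside C8-C3 of length 1.38 Å in the path's first minimum. Next come C9-C8 measuring 1.41 Å at the saddle point and C8-C3 measuring 1.41 Å at the saddle. The set closes with C9-C8 measuring 1.50 Å at the path's product end and C8-C3 measuring 1.50 Å at the product end of the path.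

Now the new bond. Here the computation finds a C8-C6 distance of 1.54 Å at the product end, beside C8-C6 measuring 2.21 Å at the transition state. The guess of 2.31 Å for C8-C6 came out 0.10 Å too long. The potential mimics ωB97M-V with def2-TZVPD. To agree with DFT on similar steps, the energy of the separated reactants was raised by four tenths of a kcal/mol.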